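Across five alkenes that each meet the same azide and close a ring, which distance at the transition state goes along with the barrier?

The answer starts from the reaction of the formyl member as drawn, `Fc1cccc([N:4]=[N+:2]=[N-:7])c1.O=C[CH:3]=[CH2:1]>>O=C[C@H:3]1[N:4](c2cccc(F)c2)[N:2]=[N:7][CH2:1]1`. The azide is `[N-:7]=[N+:2]=[N:4]c1cccc(F)c1` and the alkene is `[CH2:1]=[CH:3]C=O`. N4 carries the fluorophenyl ring, N2 is the central nitrogen and N7 is the terminal one, while C1 is the methylene end of the alkene and C3 is the carbon that bears the group. Two bonds form, N4-C3 and N7-C1, and these close a ring of five atoms. The product is `O=C[C@@H:3]1[CH2:1][N:7]=[N:2][N:4]1c1cccc(F)c1`. C3-C1 drops to a single bond, and so does N4-N2.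

Every member has this azide, these two new bonds and this ring; only the group on C3 varies. That group sits directly on one of the two carbons that take a new bond, and the atom that bonds to this carbon is N4. The other alkenes are `[CH2:1]=[CH:3][N+](=O)[O-]` for the nitro member, `[CH2:1]=[CH:3]CC#N` for the cyanomethyl member, `[CH2:1]=[CH:3]OC` for the methoxy member and `[CH2:1]=[CH:3]C(=O)C(F)(F)F` for the trifluoroacetyl member. Read by the atom that joins the group to C3, the members fall into four sets: a carbonyl carbon in the formyl and trifluoroacetyl members, a nitrogen in the nitro member, an oxygen in the methoxy member and a methylene carbon in the cyanomethyl member. The transition states of the formyl and trifluoroacetyl members are s-trans, with the carbonyl oxygen on the side of its bond to C3 away from the double bond C3-C1.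

Two things stay open. How high is the barrier in each member? And how long are N4-C3 and N7-C1 at each transition state?

Now the barriers. Unless the sentence names something else, read every energy as electronic energy at ωB97M-V/def2-TZVP on geometries from B3LYP-D3(BJ)/def2-SVP in the gas phase and every barrier as measured from the separated molecules. In the calculation, the lowest barriers in electronic energy above the separated molecules at ωB97M-V/def2-TZVP//B3LYP-D3(BJ)/def2-SVP in the gas phase in the series are about the same: 16.8 kcal/mol for the nitro member and 16.9 kcal/mol for the trifluoroacetyl member. Next to these, the barrier in electronic energy above the separated molecules at ωB97M-V/def2-TZVP//B3LYP-D3(BJ)/def2-SVP in the gas phase for the cyanomethyl member, 18.3 kcal/mol, is lower than that for the methoxy member, 19.4 kcal/mol. That leaves a barrier for the formyl member of 18.4 kcal/mol in electronic energy above the separated molecules at ωB97M-V/def2-TZVP//B3LYP-D3(BJ)/def2-SVP in the gas phase. Over the five members the calculation finds a range of 2.6 kcal/mol between the lowest and the highest value of the barrier in electronic energy above the separated molecules at ωB97M-V/def2-TZVP//B3LYP-D3(BJ)/def2-SVP in the gas phase in the series.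

The geometry of the saddle points comes next. The bond orders are of Wiberg's kind, in the IAO basis, at B3LYP-D3(BJ)/def2-SVP. How far has each reaction come at this point? The transition state is early in all five members. Taking two of the members, the two forming bonds have made 34% of their change in bond order on average at the transition state of the methoxy member, while the two forming bonds have made 39% of their change in bond order on average at the transition state of the trifluoroacetyl member. Which of the two new bonds has come further in these two? At the transition state of the methoxy member, N7-C1 is further along than N4-C3, and N7-C1 is further along than N4-C3 at the transition state of the trifluoroacetyl member.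

Now the lengths of both new bonds, member by member. The optimised structures have N4-C3 at 2.18 Å and N7-C1 at 1.99 Å at the transition state of the formyl member, N4-C3 at 2.18 Å and N7-C1 at 1.98 Å at the transition state of the nitro member and N4-C3 at 2.17 Å and N7-C1 at 2.07 Å at the transition state of the cyanomethyl member. The remaining two members show N4-C3 at 2.27 Å and N7-C1 at 2.05 Å at the transition state of the methoxy member and N4-C3 at 2.21 Å and N7-C1 at 1.95 Å at the transition state of the trifluoroacetyl member.

Does the N7-C1 distance at the transition state go along with the barrier here?

Among the five members, in every pair that differs in both, the lower barrier in electronic energy above the separated molecules at ωB97M-V/def2-TZVP//B3LYP-D3(BJ)/def2-SVP in the gas phase goes with the shorter N7-C1 distance at the transition state; in two further pairs the barrier differs though that distance does not.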